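A: On seeing `O1[C@H]([C@]2([C@H:7]([C@@H:1]1CO)[O:9][C:3](C)=[O:2])OCCC2)n1ccc(=O)[nH]c1=O>>[O:9]=[C:3]([OH:2])C.[CH:7]1[C@]2([C@@H](O[C:1]=1CO)n1c(=O)[nH]c(=O)cc1)CCCO2`, the forecaster pictured O2 reaching across to H1 on C1 in a single concerted act.

B: The drawing shows a loss of acetic acid from an acetate. In the products C1 and C7 share a double bond, C3-O9 has become a double bond and C3-O2 a single bond, and the former H1 is bonded to O2 of acetic acid. What did it expect at C7?

A: The forecaster reasoned that cleavage of the carbon-oxygen bond would run ahead of proton transfer. C7 should then carry some cationic character, and the departing carboxylate should carry negative charge.

B: And the groups around that center?

A: A secondary center at C7 should help. The forecaster judged that the ether oxygen on the spiro carbon would withdraw electron density from C7. It thought the ring oxygen on C1 would do the same. Both should slow ionization somewhat.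

B: Does anything pay that back?

A: The forecaster argued that the ring oxygen would make H1 a little more acidic. The forming double bond should also gain enol ether stabilization, and that should help late in the step.

B: What barrier did all this suggest?

A: The forecaster concluded that these effects would nearly offset one another. In the gas phase nothing would support the charge separation, so the barrier should be that of a secondary acetate.

B: And the geometry at the saddle point?

A: O9-C7 should be stretched there, and the proton should lean toward the basic carbonyl oxygen O2.

B: Now the calculation, please. What stands behind its numbers?

A: Behind both energies and geometries stands OrbMol v2, a neural network potential. The potential was trained to match ωB97M-V/def2-TZVPD. A small network taught on like steps at the potential's target DFT level adjusted the electronic energies and left the geometries unchanged. Counting starts at the minimum at the start of the path, in gas-phase electronic energy.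

B: How high is the climb?

A: The climb comes out as a barrier of 54.1 kcal/mol. The blind guess of 45.0 kcal/mol for the barrier lies 9.1 kcal/mol under the calculated value. A single initial conformer underlies the barrier.

B: And the balance of the step as drawn?

A: This step carries an energy of reaction of 2.9 kcal/mol, between the two end minima, the products lying together as one complex.

B: Take the bond to the acetate oxygen.

A: The reactant has an O9-C7 separation of 1.43 Å at the reactant end of the path, and the saddle point has O9-C7 at 1.96 Å at the saddle. The guess of 2.15 Å for O9-C7 is 0.19 Å longer than the calculated value.

B: What about the heavy atoms around it?

A: GFN2-xTB gave the Wiberg bond orders. The saddle point shows an O9-C7 bond order of 0.34 in the transition structure, a C3-O2 bond order of 1.37 and a C3-O9 bond order of 1.51. The ring carbons at that same saddle point show a C7-C1 bond order of 1.35.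

B: That leaves the proton. What holds it on each side?

A: The saddle point shows a C1-H1 bond order of 0.38 and an O2-H1 bond order of 0.45. For the carbon side, the reactant has C1-H1 measuring 1.09 Å at the start of the path, and the saddle point has C1-H1 of length 1.39 Å at the saddle point.

B: And the oxygen side?

A: The product has O2-H1 measuring 0.99 Å at the product end, and the saddle point has O2-H1 of length 1.23 Å in the transition structure. The forecast of 1.25 Å for O2-H1 is 0.02 Å longer than the calculated value. Zero-point energy is not part of the electronic energies, while a hydrogen moves in this step. A hydrogen bond that is not drawn joins the former H1 to a bridging oxygen at the end.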